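`N#CC[C:2](CC#N)=[S+:6][O-:8].FC(F)(F)[C:5]#[C:9]C(F)(F)F`

The bonds to be made, C2-C5 and O8-C9, are read off the drawing: `N#CC[C:2](CC#N)=[S+:6][O-:8].FC(F)(F)[C:5]#[C:9]C(F)(F)F>>N#CC[C:2]1(CC#N)[S:6][O:8][C:9](C(F)(F)F)=[C:5]1C(F)(F)F`.

As drawn, from left to right, this step is a 1,3-dipolar cycloaddition of a sulfine (a thiocarbonyl oxide) to an alkyne.

What stands on the left side? The sulfine has a central carbon, C2, which carries two cyanomethyl groups and is joined by a double bond to S6. S6 bears a formal positive charge and is bonded to O8, which bears a formal negative charge. Its partner is an alkyne in which C5 and C9 share a triple bond. Each of these two carbons carries one trifluoromethyl group, and the two ends of this molecule are alike as drawn, apart from their labels.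

What stands on the right side? There is one molecule, and it has no formal charges. Its five-membered ring runs through C2, S6, O8, C9 and C5.

Which atoms have new partners? C2-C5 forms between the central carbon of the sulfine and one alkyne carbon. O8-C9 forms between the sulfine oxygen and the other alkyne carbon.

Which bonds are lost? Neither side of the drawing shows a pair of bonded atoms parted outright. C2-S6 drops to a single bond. C5-C9, a triple bond in the alkyne, is a double bond in the ring.

What does that make of the atoms around C2 and S6? C2 has four single bonds in the product: to S6, to C5 and to the two cyanomethyl groups. S6 has two neighbours there, C2 and O8.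

Electronic energies in the gas phase are used throughout; the two levels differ in how the energy is computed, not in the structures: the geometries are those of B3LYP-D3(BJ)/def2-SVP; a reaction energy is the difference between the separate, relaxed molecules of the two sides.

The reaction energy of this step is -57.8 kcal/mol at B3LYP/def2-SVP, -68.9 kcal/mol at B3LYP-D3(BJ)/def2-SVP: a shift of -11.1 kcal/mol.

In this class, with 679 steps counted, the same change of level shifts the reaction energy by -8.7 kcal/mol in the median, by -10.6 kcal/mol to -6.5 kcal/mol in eight of ten; this step, one of those counted, lies under that span.

With a further step of this class in hand, the estimate of the reaction energy at B3LYP-D3(BJ)/def2-SVP is the value at B3LYP/def2-SVP less 8.7 kcal/mol; 2.2 kcal/mol is the margin (how far that span reaches from its median); such a margin covers the move from one level to the other and says nothing of the error left at the second.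

For this step the rule yields -57.8 kcal/mol less 8.7 kcal/mol, that is -66.5 kcal/mol, where B3LYP-D3(BJ)/def2-SVP gives -68.9 kcal/mol; the two values lie 2.4 kcal/mol apart, outside the margin. The def2-SVP basis is too small for the bonds of oxidised sulfur. This step's reaction energy is better taken from ωB97M-V/def2-TZVP, which on the same geometries gives -56.7 kcal/mol.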